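`F/[CH:1]=[CH:9]/[CH:4]=[CH2:8].c1coc([CH:3]=[O:2])n1`

How does the group on C1 of the diene change the barrier when that diene closes a ring with the oxazole aldehyde, and what changes along with it?

Let us read the structures before any energy. Take the fluoro member as drawn: `F/[CH:1]=[CH:9]/[CH:4]=[CH2:8].c1coc([CH:3]=[O:2])n1>>F[C@@H:1]1[CH:9]=[CH:4][CH2:8][C@@H:3](c2ncco2)[O:2]1`. The aldehyde `[O:2]=[CH:3]c1ncco1` is the same in all four members. Its carbonyl carbon C3 bears the oxazole ring, joined through the ring carbon that sits between the ring's nitrogen and oxygen. Its oxygen O2 bears nothing else. The diene `[CH2:8]=[CH:4]/[CH:9]=[CH:1]/F` has a methylene end at C8 and a fluorine on its other end, C1.

Two bonds form, C8-C3 and C1-O2, and the reacting atoms form a ring of six atoms at the transition state. Around that ring, C3-O2 drops to a single bond, as do C8-C4 and C9-C1, while C4-C9 rises to a double bond.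

Only the group on C1 varies. The other three dienes are `[CH2:8]=[CH:4]/[CH:9]=[CH:1]/SC`, `[CH2:8]=[CH:4]/[CH:9]=[CH:1]/C` and `[CH2:8]=[CH:4]/[CH:9]=[CH:1]/C(C)=O`, the methylthio, methyl and acetyl members. That group sits directly on an atom that takes up a new bond, the one to O2, and C8 is a methylene end in every member. By the atom bonded to C1, the members fall into two pairs: fluorine and sulfur in the fluoro and methylthio members, carbon in the methyl and acetyl members. In the acetyl member that carbon carries a carbonyl oxygen of its own.

What would one guess from the drawings alone? The forecaster reasoned that electron density would flow from the diene into the carbonyl. It reasoned that a group on C1 would help by pushing density towards C8 and by supporting the positive charge expected at C1. The barrier should then depend on how well the group raises the diene's occupied orbital and supports that charge. The forecaster judged that the sulfur lone pairs would make the methylthio group the strongest donor, so that member should have the lowest barrier. The methyl member should come next, with a weaker donor. Fluorine was thought to donate through a lone pair, but the forecaster reasoned that its inductive pull would leave the diene less nucleophilic than the methyl diene. The acetyl group would act as an acceptor working against the charge flow, and it should give the highest barrier.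

Before any number, a word on the energies: what follows is electronic energy at ωB97M-V/def2-TZVP on geometries from B3LYP-D3(BJ)/def2-SVP in the gas phase, with each barrier counted from the separated molecules, wherever nothing else is named. The members are compared by their exo transition states, and the endo ones are left out.

Now the barriers. The blind forecast that the barriers would rise in the order the methylthio member, the methyl member, the fluoro member and the acetyl member holds as far as the calculation tells them apart: in rising order of the barrier in electronic energy above the separated molecules at ωB97M-V/def2-TZVP//B3LYP-D3(BJ)/def2-SVP in the gas phase: the methylthio member, 18.0 kcal/mol; the fluoro member, 20.5 kcal/mol, and the methyl member, 21.2 kcal/mol, about the same; the acetyl member, 24.2 kcal/mol. The calculation gives the series a range of 6.2 kcal/mol between the lowest and the highest value of the barrier in electronic energy above the separated molecules at ωB97M-V/def2-TZVP//B3LYP-D3(BJ)/def2-SVP in the gas phase in the series.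

The overall reaction comes next: in rising order of the reaction energy in electronic energy between the separate, relaxed molecules of the two sides at ωB97M-V/def2-TZVP//B3LYP-D3(BJ)/def2-SVP in the gas phase: the fluoro member, -37.1 kcal/mol; the methylthio member, -31.1 kcal/mol; the methyl member, -29.3 kcal/mol; the acetyl member, -26.0 kcal/mol.

Does the reaction energy go along with the barrier here?

Among the four members, in four of the five pairs that differ in both, the lower barrier in electronic energy above the separated molecules at ωB97M-V/def2-TZVP//B3LYP-D3(BJ)/def2-SVP in the gas phase goes with the lower reaction energy between the separate, relaxed molecules of the two sides, in the other one with the higher.

Now we turn to the transition states themselves, and for these, bond orders are Wiberg bond orders in the IAO basis and charges are IAO charges, at B3LYP-D3(BJ)/def2-SVP. Begin with the new carbon-carbon bond: in rising order of the length of C8-C3 at the transition state: the methylthio member, 2.05 Å; the acetyl member, 2.10 Å; the fluoro member, 2.14 Å, and the methyl member, 2.16 Å, about the same.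

Does the C8-C3 distance go along with the barrier?

Among the four members, in three of the five pairs that differ in both, the lower barrier in electronic energy above the separated molecules at ωB97M-V/def2-TZVP//B3LYP-D3(BJ)/def2-SVP in the gas phase goes with the shorter C8-C3 distance at the transition state, in the other two with the longer: the two do not go one way together.

For the other new bond, in rising order of the length of C1-O2 at the transition state: the acetyl member, 1.96 Å, and the fluoro member, 1.96 Å, and the methyl member, 1.96 Å, about the same; the methylthio member, 2.04 Å. In the methyl member, C8-C3 and C1-O2 are about equally far along at the transition state of the methyl member. As for where each saddle point lies on the path, the transition state of the fluoro member is early. The transition state of the methylthio member is central, the transition state of the acetyl member is central and the transition state of the methyl member is central.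

Charges come last, starting at the carbon that bears the varied group: in rising order of the charge on C1 at the transition state: the methylthio member, -0.11 e; the acetyl member, -0.03 e; the methyl member, 0.05 e; the fluoro member, 0.31 e.

Does the charge on C1 go along with the barrier?

Among the four members, in three of the five pairs that differ in both, the lower barrier in electronic energy above the separated molecules at ωB97M-V/def2-TZVP//B3LYP-D3(BJ)/def2-SVP in the gas phase goes with the more negative charge on C1 at the transition state, in the other two with the more positive: the two do not go one way together.

On the oxygen that closes the ring, in rising order of the charge on O2 at the transition state: the methylthio member, -0.46 e; the fluoro member, -0.43 e, and the methyl member, -0.42 e, and the acetyl member, -0.41 e, about the same. Now compare C8 and C3 in two members. The methylthio member has -0.31 e on C8 at the transition state of the methylthio member and 0.12 e on C3. The acetyl member has -0.29 e on C8 at the transition state of the acetyl member and 0.12 e on C3.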